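`[CH2:4]=[N+:8]=[N-:2].O=[N+]([O-])c1cccc(C[C:3]#[CH:7])c1`

Read the structures first. The alkyne has two ends: C3 carries the benzyl group, with a nitro group meta on its ring, and C7 carries a hydrogen. In the diazo partner, C4 is the methylene end, N2 is the terminal nitrogen, and N8 stands between them. The reaction as drawn: `[CH2:4]=[N+:8]=[N-:2].O=[N+]([O-])c1cccc(C[C:3]#[CH:7])c1>>O=[N+]([O-])c1cccc(C[C:3]2=[CH:7][N:2]=[N:8][CH2:4]2)c1`.

As drawn, from left to right, this step is a 1,3-dipolar cycloaddition of a diazo compound to an alkyne.

C4-C3 forms and N2-C7 forms, and the reacting atoms make a ring of five atoms at the transition state.

Now the forecaster's reasoning, for my notes. The forecaster reasoned that the nitro group lay remote from the triple bond. Its pull through the methylene linker should lower the barrier slightly. The forecaster thought an alkyne should need a somewhat taller climb than the matching alkene. For the overall energy, the forecaster reasoned that two pi bonds would give way to two new sigma bonds. That should make the step strongly exothermic, and the new five-membered ring should take back some of it.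

Time for energies. Energies are given in electronic energy at ωB97M-V/def2-TZVP//B3LYP-D3(BJ)/def2-SVP in the gas phase and a barrier is counted from the separated molecules, unless something else is named. The climb to the saddle point comes out as a barrier of 16.7 kcal/mol at ωB97M-V/def2-TZVP//B3LYP-D3(BJ)/def2-SVP in the gas phase, in electronic energy, above the separated molecules. On the height of this climb, the blind forecast of 14.0 kcal/mol for the barrier in electronic energy above the separated molecules at ωB97M-V/def2-TZVP//B3LYP-D3(BJ)/def2-SVP in the gas phase proved 2.7 kcal/mol too low.

Next, the starting point of the count. The two partners also form a complex, and that minimum is a zero of its own. Counted from there, the calculation has a barrier of 20.9 kcal/mol at ωB97M-V/def2-TZVP//B3LYP-D3(BJ)/def2-SVP in the gas phase, in electronic energy, above the complex of the two partners. The gap between the two zeros can be read at the geometry's own level too. Counted from the complex of the two partners the barrier in electronic energy at B3LYP-D3(BJ)/def2-SVP in the gas phase is 5.3 kcal/mol higher than counted from the separated molecules. Keep basis-set superposition in mind: with a double-zeta basis, partners that sit close use each other's basis functions, so the complex and the saddle point both come out a few kcal/mol too low relative to the separated molecules.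

What happens when the structures stay put and the level changes? Keeping the structures of the saddle point and of the minima on both sides as B3LYP-D3(BJ)/def2-SVP gave them, the barrier in electronic energy above the separated molecules in the gas phase is 13.3 kcal/mol at B3LYP-D3(BJ)/def2-SVP, 11.3 kcal/mol at B3LYP-D3(BJ)/6-31G(d), 12.4 kcal/mol at PBE0-D3(BJ)/def2-SVP and 16.7 kcal/mol at ωB97M-V/def2-TZVP. Two of these deserve a note of their own. Set against B3LYP-D3(BJ)/def2-SVP, B3LYP-D3(BJ)/6-31G(d)//B3LYP-D3(BJ)/def2-SVP lowers the barrier, counted from the separated molecules, by 2.0 kcal/mol; both barriers are in electronic energy in the gas phase. Set against B3LYP-D3(BJ)/def2-SVP, PBE0-D3(BJ)/def2-SVP//B3LYP-D3(BJ)/def2-SVP moves the barrier, counted from the separated molecules, by 0.9 kcal/mol: the two values count as about the same; both barriers are in electronic energy in the gas phase.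

Last, where the step leads. The calculation has a reaction energy of -56.3 kcal/mol at ωB97M-V/def2-TZVP//B3LYP-D3(BJ)/def2-SVP in the gas phase, in electronic energy, between the separate, relaxed molecules of the two sides. The path itself shows a reaction energy of -52.2 kcal/mol at ωB97M-V/def2-TZVP//B3LYP-D3(BJ)/def2-SVP in the gas phase, in electronic energy, between the minima at the two ends of the path. The geometry's own level gives a reaction energy of -49.2 kcal/mol at B3LYP-D3(BJ)/def2-SVP in the gas phase, in electronic energy, between the minima at the two ends of the path. The blind forecast of -46.0 kcal/mol for the reaction energy in electronic energy between the separate, relaxed molecules of the two sides at ωB97M-V/def2-TZVP//B3LYP-D3(BJ)/def2-SVP in the gas phase proved 10.3 kcal/mol too high.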